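The forecaster could see the structures, the bonds that change, and the level and medium of the calculation, but it could see no number from that calculation. The step as drawn is `FC(F)[C:3](C(F)F)=[O+:5][O-:6].[OH2:2]>>FC(F)[C:3](C(F)F)([O:5][OH:6])[OH:2]`. The step drawn here, read from left to right, is a gas-phase addition of the O-H bond of a single water or alcohol molecule across a carbonyl oxide. Partner A is `[O-:6][O+:5]=[C:3](C(F)F)C(F)F`, which bears C3, O5 and O6, and partner B is `[OH2:2]`, which bears O2 and H2.

In partner A, C3 carries two difluoromethyl groups and a double bond to O5, and O5 carries the terminal oxygen O6; O5 bears a formal positive charge and O6 a formal negative charge. Partner B is a single water molecule, with O2 bonded to H2 and to a second hydrogen. In the product `[OH:6][O:5][C:3]([OH:2])(C(F)F)C(F)F`, C3 carries the same two difluoromethyl groups, the oxygen O2 as a hydroxy group, and O5, whose neighbour O6 now bears the former H2. Reading the two sides against each other, C3-O2 forms, O6-H2 forms and O2-H2 breaks, while C3-O5 drops to a single bond.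

The forecaster pictured C3 with positive character and O6 with negative character. The forecaster reasoned that the oxygen of water should attack C3 as a nucleophile, and that O6 should act as the base that accepts H2. The two difluoromethyl groups should pull density away from C3 and make it more electrophilic. They should also pull density from O6 and weaken its basicity. The forecaster judged that the effect at C3 should outweigh the effect at O6. The forecaster assumed that two substituents on C3 would also stand in the way of the approaching water. The forecaster pictured H2 still attached to O2 at the transition state, with O2-H2 stretched from its equilibrium length and O6-H2 still long. The forecaster expected a low barrier, with the saddle point above the separated molecules. The forecaster concluded that a low barrier and an exothermic addition should place the transition state early along the path.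

The height of the saddle point is the first thing to settle. Unless something else is named, an energy here is an electronic energy at ωB97M-V/def2-TZVP on geometries from B3LYP-D3(BJ)/def2-SVP in the gas phase, and a barrier is counted from the separated molecules. The climb out of the complex comes to a 3.6 kcal/mol barrier in electronic energy above the complex of the two partners at ωB97M-V/def2-TZVP//B3LYP-D3(BJ)/def2-SVP in the gas phase. The same saddle point, seen from the separated molecules, comes to a -5.5 kcal/mol barrier in electronic energy above the separated molecules at ωB97M-V/def2-TZVP//B3LYP-D3(BJ)/def2-SVP in the gas phase. The blind forecast of 4.0 kcal/mol for the barrier in electronic energy above the separated molecules at ωB97M-V/def2-TZVP//B3LYP-D3(BJ)/def2-SVP in the gas phase was 9.5 kcal/mol too high. The minus sign means that the saddle point lies below the separated molecules, which first bind to a complex 9.1 kcal/mol below them. For the whole step the calculation gives a -57.9 kcal/mol reaction energy in electronic energy between the separate, relaxed molecules of the two sides at ωB97M-V/def2-TZVP//B3LYP-D3(BJ)/def2-SVP in the gas phase.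

Reaching the saddle point asks both partners to change shape. The electronic distortion energy of partner B at B3LYP-D3(BJ)/def2-SVP in the gas phase, 2.2 kcal/mol, is smaller than that of partner A, 14.0 kcal/mol. Against this cost stands an electronic interaction energy of -26.4 kcal/mol between the two distorted partners at the transition state at B3LYP-D3(BJ)/def2-SVP in the gas phase. Two pairs of frontier orbitals can meet across the partners. The gap from the HOMO of partner A to the LUMO of partner B at B3LYP-D3(BJ)/def2-SVP, 8.8 eV, is larger than the gap from the HOMO of partner B to the LUMO of partner A at B3LYP-D3(BJ)/def2-SVP, 4.3 eV. Charge and bond order come next. By bond order is meant the Wiberg bond order in the IAO basis, by charge the IAO charge, at B3LYP-D3(BJ)/def2-SVP. In the exchange of charge between the two, partner B has given up 0.11 e of charge at the transition state, and partner A has taken up 0.11 e of charge at the transition state.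

Now the geometry of the saddle point. The optimised structure has C3-O2 measuring 2.06 Å at the transition state, and the path ends with C3-O2 measuring 1.39 Å at the product end of the path. Beside O6-H2 measuring 0.97 Å the optimised structure sets O6-H2 measuring 1.62 Å at the transition state. The forecast of 1.42 Å for O6-H2 was 0.20 Å too short. The bond that breaks enters the path with O2-H2 measuring 0.98 Å at the reactant end of the path and reaches O2-H2 measuring 1.03 Å at the transition state. The forecast of 1.08 Å for O2-H2 was 0.05 Å too long, which counts as a hit.

How far have the bonds come at this point? The saddle point carries a bond order of 0.29 for C3-O2, a bond order of 0.19 for O6-H2 and a bond order of 0.69 for O2-H2. The drawn double bond to O5 stands at a bond order of 1.44 for C3-O5. C3-O2 has made 26% of its change in bond order; O6-H2 has made 18% of its change in bond order; O2-H2 has made 17% of its change in bond order. At the transition state, O6-H2 and O2-H2 are about equally far along, and along the path O6-H2 and O2-H2 change together. Along the path the bonds change in one stage. On average the three forming and breaking bonds stand at 20% of their change in bond order at the transition state. The blind forecast that the transition state would be early holds: the saddle point is early.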